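In the diene `C=CC(=C)Br`, written with labels as `Br[C:6]([CH:7]=[CH2:4])=[CH2:2]`, the bromine atom sits on the inner carbon C6, while C2 and C4 are unsubstituted methylene ends and C7 carries one hydrogen. In the partner `O=C/C=C/Cl`, with labels `O=C/[CH:1]=[CH:8]/Cl`, the double bond C1-C8 carries the aldehyde group on C1 and the chlorine atom on C8, on opposite sides. The product `O=C[C@H:1]1[CH2:4][CH:7]=[C:6](Br)[CH2:2][C@@H:8]1Cl` is a ring of six carbon atoms as drawn. To reach it, C4-C1 forms and C2-C8 forms. C4-C7, C6-C2 and C1-C8 each drop to a single bond, and C7-C6 rises to a double bond, so that the bromine atom ends on the one remaining ring double bond while the aldehyde group and the chlorine atom stand on neighbouring saturated carbons.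

At the saddle point the reacting atoms form a ring of six atoms, with the diene s-cis and the approach endo. The saddle point and the minima on both sides were optimised at B3LYP-D3(BJ)/def2-SVP in the gas phase; any further level enters as a single point on those structures. How high is the barrier of this step, and what number does each level attach to it? A convention is needed before any energy is quoted: unless something else is named, an energy here is an electronic energy at B3LYP-D3(BJ)/def2-SVP in the gas phase, and a barrier is counted from the separated molecules.

For the barrier, with the saddle point and the minima on both sides kept as optimised at B3LYP-D3(BJ)/def2-SVP, the barrier in electronic energy above the separated molecules in the gas phase comes to 11.2 kcal/mol at B3LYP-D3(BJ)/def2-SVP, 15.7 kcal/mol at B3LYP-D3(BJ)/def2-TZVP and 13.8 kcal/mol at M06-2X/6-31G(d).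

The reaction energies can be asked about in the same order of levels. The geometry's own level yields a reaction energy in electronic energy between the separate, relaxed molecules of the two sides at B3LYP-D3(BJ)/def2-SVP in the gas phase that comes to -46.2 kcal/mol. The single point with the same functional and the other basis set has a reaction energy in electronic energy between the separate, relaxed molecules of the two sides at B3LYP-D3(BJ)/def2-TZVP//B3LYP-D3(BJ)/def2-SVP in the gas phase that comes to -37.9 kcal/mol. The remaining single point leads to a reaction energy in electronic energy between the separate, relaxed molecules of the two sides at M06-2X/6-31G(d)//B3LYP-D3(BJ)/def2-SVP in the gas phase that comes to -52.3 kcal/mol.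

By how much does each single point differ from the geometry's own level in the barrier? Within the same order, going from B3LYP-D3(BJ)/def2-SVP to B3LYP-D3(BJ)/def2-TZVP//B3LYP-D3(BJ)/def2-SVP, in electronic energy in the gas phase, raises the barrier, counted from the separated molecules, by 4.5 kcal/mol. For the remaining level, going from B3LYP-D3(BJ)/def2-SVP to M06-2X/6-31G(d)//B3LYP-D3(BJ)/def2-SVP, in electronic energy in the gas phase, raises the barrier, counted from the separated molecules, by 2.6 kcal/mol. Outside that comparison, ωB97M-V/def2-TZVP, which benchmarks usually find more accurate, gives this step a barrier of 18.4 kcal/mol and a reaction energy of -47.1 kcal/mol on the same geometries.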